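`Br[C:1]#[N+:6][O-:9].O=C[C:4](F)=[CH2:7]`

The reacting atoms C1, N6, O9, C4 and C7 form a ring of five at the transition state, where the aldehyde carbonyl group is s-cis to the reacting C7-C4 double bond. Three of these atoms come from `Br[C:1]#[N+:6][O-:9]`, in which C1 carries a bromine atom and is triply bonded to N6, while N6 bears a formal positive charge and O9 a formal negative one. The other two come from `O=C[C:4](F)=[CH2:7]`, in which C4 carries a fluorine atom and an aldehyde group and is doubly bonded to the methylene carbon C7. The product `O=C[C@:4]1(F)[O:9][N:6]=[C:1](Br)[CH2:7]1` is a ring of five atoms as drawn, with the bromine atom still on C1 and the fluorine atom and the aldehyde group still on C4, which has become a stereocentre.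

Comparison of the drawn structures gives the list of bonds that change. C1-C7 forms, and O9-C4 forms, so two new bonds close the ring. C1-N6 drops to a double bond. C7-C4 drops to a single bond. O9-N6 is drawn single on both sides.

Three questions are open. Where do the four atoms of the two new bonds stand near the start of the bond changes, and what is the energy there? How high is the barrier, and where on the path does the transition state lie? Do the two new bonds close at one pace, or one after the other?

Two conventions are needed for what comes next. For the energies, what follows is electronic energy at B3LYP-D3(BJ)/def2-SVP in the gas phase wherever nothing else is named, with each barrier counted from the complex of the two partners. For the bonds, by bond order is meant the Wiberg bond order in the IAO basis.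

The place to look near the reactant end is the pair of gaps across which the two partners face each other, the carbon-carbon gap and the oxygen-carbon gap. In the calculation, 2% into the stretch of the path in which the bonds change, the electronic energy at B3LYP-D3(BJ)/def2-SVP in the gas phase stands at 5.7 kcal/mol above the complex of the two partners; C1-C7 is 2.53 Å long (bond order 0.08), O9-C4 is 2.67 Å long (0.04).

The next thing to ask about is the top of the path. The computed profile has a barrier in electronic energy above the complex of the two partners at B3LYP-D3(BJ)/def2-SVP in the gas phase that comes to 8.8 kcal/mol. A single-point energy on the same geometry yields a barrier in electronic energy above the complex of the two partners at ωB97M-V/def2-TZVP//B3LYP-D3(BJ)/def2-SVP in the gas phase that comes to 13.1 kcal/mol. As for its position, the transition state comes at 23% of the stretch of the path in which the bonds change.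

Beyond the top, the same two gaps are the thing to watch, each with its length and its bond order. On the product side of the saddle point, 52% into the stretch of the path in which the bonds change, the electronic energy at B3LYP-D3(BJ)/def2-SVP in the gas phase stands at 4.1 kcal/mol below the complex of the two partners; C1-C7 is 1.77 Å long (bond order 0.77), O9-C4 is 2.25 Å long (0.37).

What remains is the question of sequence for the two ring-closing bonds. According to the computed bond orders, along the path C1-C7 changes before O9-C4.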